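Which bonds have to be made, and which broken, in `CC[C:1](=[O:7])[CH-:3][N+:8]#[C:5]C(F)F>>CC[c:1]1[o:7][c:5](C(F)F)[n:8][cH:3]1`? One bond has to be made, C5-O7. The drawing shows none that breaks: C1, C3, N8 and C5 all keep the neighbours they have on the left. Drawn orders change as well: C1-O7 drops to a single bond, C3-C1 rises to a double bond, and C5-N8 goes from a triple bond to a double bond. The left side carries a formal minus charge on C3 and a formal plus charge on N8; the right side carries no formal charge. The product holds a five-membered ring. The step drawn here, read from left to right, is a ring closure of a C-acyl nitrile ylide to an oxazole.

The structures go no further than this, and three things remain to be known. How high is the saddle point between these two ends? How much energy separates the ends? And how much do those numbers depend on the level of theory? The saddle point and the minima on both sides were optimised at B3LYP-D3(BJ)/def2-SVP, and every other level named here is a single point on those geometries.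

For the energies, what follows is electronic energy at B3LYP-D3(BJ)/def2-SVP in the gas phase, with each barrier counted from the reactant at its lowest located minimum, wherever nothing else is named. Start with the level of the geometries: what stands between the reactant and the saddle point? The calculation finds a barrier of 3.6 kcal/mol in electronic energy above the reactant at its lowest located minimum at B3LYP-D3(BJ)/def2-SVP in the gas phase. And between the two ends? Here the figure is a reaction energy of -41.7 kcal/mol in electronic energy between the reactant and the product, each at its lowest located minimum at B3LYP-D3(BJ)/def2-SVP in the gas phase.

One level is a single witness, so keep its basis set and change the functional. What barrier comes out now? This single point yields a barrier of 3.4 kcal/mol in electronic energy above the reactant at its lowest located minimum at PBE0-D3(BJ)/def2-SVP//B3LYP-D3(BJ)/def2-SVP in the gas phase. The two ends are then separated by a reaction energy of -48.0 kcal/mol in electronic energy between the reactant and the product, each at its lowest located minimum at PBE0-D3(BJ)/def2-SVP//B3LYP-D3(BJ)/def2-SVP in the gas phase. How large is the shift in the barrier? Set against B3LYP-D3(BJ)/def2-SVP, PBE0-D3(BJ)/def2-SVP//B3LYP-D3(BJ)/def2-SVP moves the barrier, counted from the reactant at its lowest located minimum, by 0.2 kcal/mol: the two values count as about the same; both barriers are in electronic energy in the gas phase.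

Next, go back to the functional of the geometries and change the basis set. What does the saddle point cost here? The answer is a barrier of 3.5 kcal/mol in electronic energy above the reactant at its lowest located minimum at B3LYP-D3(BJ)/6-31G(d)//B3LYP-D3(BJ)/def2-SVP in the gas phase. For the two ends there is a reaction energy of -42.8 kcal/mol in electronic energy between the reactant and the product, each at its lowest located minimum at B3LYP-D3(BJ)/6-31G(d)//B3LYP-D3(BJ)/def2-SVP in the gas phase. What is the shift this time? Set against B3LYP-D3(BJ)/def2-SVP, B3LYP-D3(BJ)/6-31G(d)//B3LYP-D3(BJ)/def2-SVP moves the barrier, counted from the reactant at its lowest located minimum, by 0.1 kcal/mol: the two values count as about the same; both barriers are in electronic energy in the gas phase.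

One level remains, with that same basis set and another functional. What does it say of the saddle point? Its value is a barrier of 4.9 kcal/mol in electronic energy above the reactant at its lowest located minimum at M06-2X/6-31G(d)//B3LYP-D3(BJ)/def2-SVP in the gas phase. And of the two ends? They stand apart by a reaction energy of -50.8 kcal/mol in electronic energy between the reactant and the product, each at its lowest located minimum at M06-2X/6-31G(d)//B3LYP-D3(BJ)/def2-SVP in the gas phase. Which way does the barrier shift, and by how much? Set against B3LYP-D3(BJ)/def2-SVP, M06-2X/6-31G(d)//B3LYP-D3(BJ)/def2-SVP raises the barrier, counted from the reactant at its lowest located minimum, by 1.3 kcal/mol; both barriers are in electronic energy in the gas phase.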